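I start with the drawn reactant, `N/[N:3]=[C:7](\O)[C:4](=O)[CH2:8]O`. N3 carries an amino group and is double-bonded to C7. C7 carries a hydroxyl group and is single-bonded to C4. C4 is a ketone carbon, with its oxygen on one side and the methylene C8 on the other. C8 bears a hydroxyl group of its own.

Now the product, `N[N:3]([C:7](O)=[C:4]=O)[CH2:8]O`. C8 has left C4 and sits on N3. I commit to the bond list. C8-N3 forms. C8-C4 breaks. C7-N3 drops to a single bond. C7-C4 rises to a double bond. C4 keeps its oxygen and is now double-bonded on both sides. The hydroxymethyl group has moved across, from one end of the chain N3, C7, C4 to the other.

What does the saddle point look like? The reacting atoms N3, C7, C4 and C8 form a ring of four atoms there. That is all I take from the shape.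

Next I need energies, and a convention for them. Here barriers are counted from the minimum at the reactant end of the path; unless something else is named they are given in electronic energy, in the gas phase, at B3LYP-D3(BJ)/def2-SVP. The saddle point and the two minima beside it were optimised at that level; every other level is a single point on those geometries.

How high is the climb at the geometry's own level? For this step I find a barrier of 86.3 kcal/mol in electronic energy above the minimum at the reactant end of the path at B3LYP-D3(BJ)/def2-SVP in the gas phase. Where does the product end lie? The same calculation yields a reaction energy in electronic energy between the minima at the two ends of the path at B3LYP-D3(BJ)/def2-SVP in the gas phase that comes to 34.9 kcal/mol.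

Now I turn to the next level on my list. What does the barrier become? The single points give a barrier of 87.1 kcal/mol in electronic energy above the minimum at the reactant end of the path at B3LYP/def2-SVP//B3LYP-D3(BJ)/def2-SVP in the gas phase. Set against the starting level, going from B3LYP-D3(BJ)/def2-SVP to B3LYP/def2-SVP//B3LYP-D3(BJ)/def2-SVP, in electronic energy in the gas phase, moves the barrier, counted from the minimum at the reactant end of the path, by 0.9 kcal/mol, which counts as about the same. For the two ends there is a reaction energy in electronic energy between the minima at the two ends of the path at B3LYP/def2-SVP//B3LYP-D3(BJ)/def2-SVP in the gas phase that comes to 35.5 kcal/mol.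

One level remains on my list. What does it say of the product end? It has a reaction energy in electronic energy between the minima at the two ends of the path at M06-2X/def2-TZVP//B3LYP-D3(BJ)/def2-SVP in the gas phase that comes to 34.7 kcal/mol. And the saddle point? It comes with a barrier of 96.2 kcal/mol in electronic energy above the minimum at the reactant end of the path at M06-2X/def2-TZVP//B3LYP-D3(BJ)/def2-SVP in the gas phase. As for the shift, going from B3LYP-D3(BJ)/def2-SVP to M06-2X/def2-TZVP//B3LYP-D3(BJ)/def2-SVP, in electronic energy in the gas phase, raises the barrier, counted from the minimum at the reactant end of the path, by 9.9 kcal/mol.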